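Start with what sits around the reacting atoms. In `FC(F)(F)[C:8]([CH:7]=[CH2:6])=[O:1]` the carbonyl carbon C8 carries a trifluoromethyl group on one side and the vinyl group C7, C6 on the other, and O1 is the carbonyl oxygen. In `C1C[CH:2]=[CH:5]O1` the double bond C2-C5 lies inside a five-membered ring, and C5 is bonded directly to the ring oxygen. The product `FC(F)(F)[C:8]1=[CH:7][CH2:6][C@H:2]2CCO[C@H:5]2[O:1]1` has a new six-membered ring joined to the old five-membered one. To get there, C6-C2 forms and O1-C5 forms. In the drawn structures C7-C8 rises to a double bond, while C6-C7, C8-O1 and C2-C5 each drop to a single bond. The reacting atoms make a ring of six at the transition state, and its shape is endo.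

How high would the climb be, judged from the drawings alone? The forecaster reasoned that the trifluoromethyl group pulls electron density out of the enone and makes it a better acceptor. It reasoned that the ring oxygen pushes density into the alkene of the other partner. With that pairing, the carbon-carbon bond was expected to run ahead of the carbon-oxygen bond, and the barrier should then lie below that of a plain enone. For the reaction energy, the forecaster argued that two pi bonds are exchanged for two sigma bonds. It thought that the new rings cost next to nothing, and it expected the lost enone conjugation to take back a small amount.

Now the convention: barriers are counted from the separated molecules; unless something else is named they are given in electronic energy, in the gas phase, at ωB97M-V/def2-TZVP//B3LYP-D3(BJ)/def2-SVP. For the bare saddle point the calculation finds a barrier in electronic energy above the separated molecules at ωB97M-V/def2-TZVP//B3LYP-D3(BJ)/def2-SVP in the gas phase that comes to 12.5 kcal/mol. On the height of the climb, the blind forecast of 13.0 kcal/mol for the barrier in electronic energy above the separated molecules at ωB97M-V/def2-TZVP//B3LYP-D3(BJ)/def2-SVP in the gas phase came out 0.5 kcal/mol too high, which counts as a hit.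

That figure is one of several that can be quoted for the same saddle point. Zero-point energy is the vibrational energy that a molecule keeps even at absolute zero. Once it is included, going from electronic energy to electronic energy with zero-point energy at B3LYP-D3(BJ)/def2-SVP in the gas phase raises the barrier, counted from the separated molecules, by 1.9 kcal/mol. Moving on to thermal terms, going from electronic energy to enthalpy at B3LYP-D3(BJ)/def2-SVP in the gas phase raises the barrier, counted from the separated molecules, by 1.1 kcal/mol. The step after that is another matter: going from electronic energy to free energy (harmonic, 1 atm) at B3LYP-D3(BJ)/def2-SVP in the gas phase raises the barrier, counted from the separated molecules, by 15.4 kcal/mol. The result is a barrier in free energy (harmonic, 1 atm) above the separated molecules at ωB97M-V/def2-TZVP//B3LYP-D3(BJ)/def2-SVP in the gas phase that comes to 27.8 kcal/mol. With the soft vibrations handled differently, the same saddle point has a barrier in free energy (low modes after Grimme, 1 atm) above the separated molecules at ωB97M-V/def2-TZVP//B3LYP-D3(BJ)/def2-SVP in the gas phase that comes to 28.2 kcal/mol. Changing the standard state as well leaves a barrier in free energy (low modes after Grimme, 1 M) above the separated molecules at ωB97M-V/def2-TZVP//B3LYP-D3(BJ)/def2-SVP in the gas phase that comes to 26.4 kcal/mol.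

What remains is the far side of the hill, where the product shows a -38.7 kcal/mol reaction energy in electronic energy between the separate, relaxed molecules of the two sides at ωB97M-V/def2-TZVP//B3LYP-D3(BJ)/def2-SVP in the gas phase. The blind forecast of -31.0 kcal/mol for the reaction energy in electronic energy between the separate, relaxed molecules of the two sides at ωB97M-V/def2-TZVP//B3LYP-D3(BJ)/def2-SVP in the gas phase came out 7.7 kcal/mol too high.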